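On seeing the structures, the forecaster thought of a vinyl shift on a three-membered ring. The reactant is `[H]/N=[C:4]1/[C:3](N)([CH:5]=C)[CH:9]1C` and the product is `[H]/N=[C:4]([CH:5]=C)\[C:3](N)=[CH:9]\C`.

What the drawings themselves show is simple enough. In the reactant C3, C4 and C9 make up a ring of three carbons. C4 carries the imine nitrogen, C3 carries the amino group and the vinyl group that begins at C5, and C9 carries the methyl group. In the product the ring is gone. C3-C5 breaks, C4-C5 forms, C4-C9 breaks, and C3-C9 rises to a double bond. The vinyl group therefore sits on the imine carbon in the open chain, and the amino group sits on one carbon of the new double bond. The reacting atoms C3, C4, C5 and C9 form a ring of four atoms at the saddle point.

The forecaster reasoned that the vinyl group would bridge C3 and C4 at the transition state, as in a shift between neighbouring carbons. It reasoned that the amino group on C3 should steady whatever charge or radical character builds up there, and that the imine nitrogen should help C4 take up electron density as its bond to C9 loosens. The forecaster argued that a vinyl group, bridging with its pi electrons, should move with a cheaper climb than a plain alkyl group would. It thought that breaking two bonds while making only one would keep the cost up all the same, and that is how it arrived at its guess for the barrier. For the geometry, the forecaster pictured the bridging vinyl group as not properly bonded to C4, so C4-C5 should still be long. It expected C4-C9 to be stretched appreciably but not severed. The forecaster thought that a product much more stable than the reactant should pull the transition state toward the reactant side, but that the amount of bond reshuffling should push it back toward the middle, and its guess was a central transition state.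

Now the calculation, geometry first. The saddle point shows lengths of 1.99 Å for C3-C5 and 1.63 Å for C4-C9 and 1.70 Å for C4-C5 at the transition state. To read how much bonding sits behind those distances a convention is needed: charges are IAO charges and bond orders are Wiberg bond orders in the IAO basis, at B3LYP-D3(BJ)/def2-SVP on the data set's geometries. The migrating carbon has a C3-C5 bond order of 0.35 at the transition state and a C4-C5 bond order of 0.64. The ring bond that has to open has a C4-C9 bond order of 0.75, and its neighbour in the ring has a C3-C9 bond order of 1.01. On how far each has come: C3-C5 has made 66% of its change in bond order, and C4-C5 has made 60% of its change in bond order. For the ring bond, C4-C9 has made 23% of its change in bond order. The calculation also says that at the transition state, C4-C9 is less advanced than C3-C5, and that C4-C5 is further along than C4-C9 at the transition state. Over all three, on average the three forming and breaking bonds stand at 50% of their change in bond order at the transition state. The charges the calculation gives on the four reacting carbons are 0.16 e on C3, 0.14 e on C4 and -0.15 e on C5, along with -0.14 e on C9.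

Next the energies, with one note on convention: what follows is electronic energy at B3LYP-D3/TZVP in the gas phase wherever nothing else is named, with each barrier counted from the reactant as the data set optimised it on its own. The RGD1 data set reports no path followed from this saddle point at a DFT level; it assigned the saddle point to this reaction with a trained classifier; the energies, at B3LYP-D3/TZVP, are the set's own, and the bond orders and charges are ours, at B3LYP-D3(BJ)/def2-SVP on the set's geometries. The data set lists this step in the opposite direction: the side told here as the reactant is the one that it lists as the product, and the barrier told here is counted from the data set's own energies of the saddle point and of that side. The calculation gives a 66.2 kcal/mol barrier in electronic energy at B3LYP-D3/TZVP in the gas phase (above the reactant as the data set optimised it on its own). For the two sides it gives a reaction energy in electronic energy at B3LYP-D3/TZVP in the gas phase (between the molecules of the two sides, each as the data set optimised it on its own) that comes to -26.8 kcal/mol. For the way back it gives a 93.0 kcal/mol reverse barrier in electronic energy at B3LYP-D3/TZVP in the gas phase (above the product as the data set optimised it on its own).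

That leaves the verdicts, item by item. On the height of the climb: the blind forecast of 35.0 kcal/mol for the barrier in electronic energy at B3LYP-D3/TZVP in the gas phase (above the reactant as the data set optimised it on its own) was 31.2 kcal/mol too low. On the ring bond that opens: the blind forecast of 2.10 Å for C4-C9 at the transition state was 0.47 Å too long. On the new bond to the vinyl carbon: the forecast of 2.20 Å for C4-C5 was 0.50 Å too long. On the place of the saddle point between the two sides: the blind forecast that the transition state would be central holds: the transition state is central.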